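Two bonds have to break and one has to form in `O[C@@H]1C[C@:9]1([OH:1])[CH3:8]>>[CH4:8].O[C@@H]1C[C:9]1=[O:1]`: O1-H1 and C8-C9 are lost, and C8-H1 is the new bond. C9-O1 rises to a double bond. The reactant, `[CH3:8][C@@:9]1([OH:1])C[C@H]1O`, is a three-membered carbon ring. C9 is one ring atom, and it carries both the methyl group, whose carbon is C8, and a hydroxyl group, made up of O1 and H1. A neighbouring ring carbon carries a second hydroxyl group, and the third ring atom is a methylene carbon; none of the bonds of these two ring atoms is among those that change. Two products stand on the right: methane, `[CH4:8]`, and the ring ketone `[O:1]=[C:9]1C[C@H]1O`, in which the three-membered ring and its second hydroxyl group are still in place. So H1 has to pass from O1 to C8, C8 has to leave C9, and O1 becomes the oxygen of the carbonyl group at C9. All of this belongs to a single reaction step.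

Four things are open. How high does the path climb on the way from the reactant to these two products? Where along the stretch in which the bonds change does the transition state lie? Do the three bonds O1-H1, C8-C9 and C8-H1 change together or one after the other? And how far does the close of that stretch stand from the product end of the path?

Two conventions apply to all that comes next. Barriers are counted from the minimum at the reactant end of the path; unless something else is named they are given in electronic energy, in the gas phase, at B3LYP-D3(BJ)/def2-SVP. Bond orders are Wiberg bond orders in the IAO basis and charges are IAO charges.

At the saddle point, the atoms to watch are H1, O1, C8 and C9, which in the calculation form a ring of four atoms: 37% into the stretch of the path in which the bonds change, the electronic energy at B3LYP-D3(BJ)/def2-SVP in the gas phase stands at 94.1 kcal/mol above the minimum at the reactant end of the path; C8-H1 is 1.33 Å long (bond order 0.31), O1-H1 is 1.40 Å long (0.19), C8-C9 is 1.91 Å long (0.47). In the calculation, the climb to this saddle point comes out as a 94.1 kcal/mol barrier in electronic energy above the minimum at the reactant end of the path at B3LYP-D3(BJ)/def2-SVP in the gas phase. Beside it stands a 96.3 kcal/mol barrier in electronic energy above the minimum at the reactant end of the path at ωB97M-V/def2-TZVP//B3LYP-D3(BJ)/def2-SVP in the gas phase.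

Where does this place the saddle point along the stretch? The transition state comes at 37% of the stretch of the path in which the bonds change, and judged by how far the bond changes have come, the transition state is central.

And the sequence of the three bond changes? The path runs in one stage. Taken bond by bond, C8-H1 is half changed at 44% of the stretch of the path in which the bonds change, O1-H1 is half changed at 27% of that stretch, and C8-C9 is half changed at 35% of that stretch. At the saddle point itself, O1-H1 is further along than C8-H1 at the transition state, and C8-C9 is further along than C8-H1 at the transition state.

The last place to look at lies beyond the saddle point, and the same three bonds are the ones to watch there: 100% into the stretch of the path in which the bonds change, the electronic energy at B3LYP-D3(BJ)/def2-SVP in the gas phase stands at 50.8 kcal/mol above the minimum at the reactant end of the path; C8-H1 is 1.07 Å long (bond order 0.88), O1-H1 is 1.90 Å long (0.01), C8-C9 is 2.31 Å long (0.05). The point at 100% of that stretch is not the path's end: its energy stands 28.9 kcal/mol above the minimum at the product end of the path. For the step as a whole, the calculation gives a reaction energy of 21.9 kcal/mol in electronic energy between the minima at the two ends of the path at B3LYP-D3(BJ)/def2-SVP in the gas phase.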